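`C1COC([CH2:3][OH:6])O1.C1CC1[CH:4]=[O:9]>>C1COC([CH:3]=[O:6])O1.C1CC1[CH2:4][OH:9]`

`FC(F)[CH2:3][OH:6].C1CC1[CH:4]=[O:9]>>FC(F)[CH:3]=[O:6].C1CC1[CH2:4][OH:9]`

Read from left to right, both reactions drawn here are of one class: each is an uncatalysed transfer of two hydrogens from an alcohol to a carbonyl group.

One thing differs between the two structures: the group on C3. In the 1,3-dioxolan-2-yl member that group is a saturated ring, joined through the carbon that stands between its two oxygens; in the difluoromethyl member it is a single carbon bearing two fluorines and one hydrogen. That ring has five atoms, three carbons and two oxygens. Everything else is shared, so I can write the chemistry once. In each alcohol, C3 carries the hydroxyl group, O6 with H6, and two hydrogens, one of them H3. The other reactant is the same aldehyde in both members: carbonyl carbon C4, double-bonded to O9, on a cyclopropane ring. Reading left to right, C3-H3 breaks and H3-C4 forms; O6-H6 breaks and H6-O9 forms. C3-O6 rises to a double bond, and C4-O9 drops to a single bond. Note the position: the varied group stands directly on C3, a reacting atom that gives up H3, and the group's own bonds stay as drawn. Products: C3 is now an aldehyde carbon, still holding the dioxolane ring or the difluoromethyl group, and the cyclopropane aldehyde has become the alcohol cyclopropylmethanol in both members.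

For either member a barrier is the height above the separated molecules; no structure is optimised anew in the solvent model: the geometries are the gas-phase ones; the kind of energy and the level stay the same throughout: electronic energy, at B3LYP-D3(BJ)/def2-SVP; no lower barrier is named where the two lie within 1.0 kcal/mol.

In the gas phase one finds a barrier of 23.1 kcal/mol for the 1,3-dioxolan-2-yl member and of 26.7 kcal/mol for the difluoromethyl member; the gap is 3.6 kcal/mol, and the lower barrier is the 1,3-dioxolan-2-yl member's.

For the 1,3-dioxolan-2-yl member the barrier in a conductor-like polarizable continuum model of toluene is 24.0 kcal/mol, for the difluoromethyl member it is 27.7 kcal/mol; the 1,3-dioxolan-2-yl member's is the lower by 3.7 kcal/mol.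

From the gas phase to the conductor-like model of toluene the 1,3-dioxolan-2-yl member's barrier moves by +0.9 kcal/mol and the difluoromethyl member's by +1.0 kcal/mol: the gap (the difluoromethyl member's barrier less the 1,3-dioxolan-2-yl member's) goes from +3.6 kcal/mol to +3.7 kcal/mol and so moves by 0.1 kcal/mol.

Taking the counted pairs of the class together, 250 pairs of 226 reactions, barriers move by 1.4 kcal/mol in the median, gaps by 0.2 kcal/mol, each taken without its sign; in eight of ten pairs the gap moves by 0.5 kcal/mol at most; counted over the 136 pairs whose gap is called in the gas phase: the same order in the conductor-like model of toluene in 121, the other order in none, too close to call in 15; the count holds this pair too.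

Where a further pair of the class comes in, the gap in the gas phase stands for the gap in the conductor-like model of toluene, give or take 0.5 kcal/mol in eight cases of ten; the barriers themselves move at least twice as far: 1.4 kcal/mol in the median against 0.2 kcal/mol; these numbers are on the change of medium alone, not on how true the continuum model is.

This pair's own move of the gap, 0.1 kcal/mol, lies within the 0.5 kcal/mol of eight in ten; the order of the two holds, with the 1,3-dioxolan-2-yl member the lower in the gas phase as in the conductor-like model of toluene.

How often such an estimate holds was counted on some computed cases of the class; for further cases it may hold less often.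

Outside that comparison, on the same geometries, the more reliable ωB97M-V/def2-TZVP gives gas-phase barriers of 31.8 kcal/mol for the 1,3-dioxolan-2-yl member and 35.1 kcal/mol for the difluoromethyl member.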